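Nothing here should be taken on trust, so begin with what the drawing itself shows. The reaction as drawn is `N[O:4][C:2](N)=O.C/[CH:7]=[N:8]\O>>C[CH:7]([N:8](O)[C:2](N)=O)[O:4]N`. On the left, C2 carries a doubly bonded oxygen, an amino group and O4, and O4 carries a second amino group. In the other molecule, C7 bears a methyl group and a hydrogen and is doubly bonded to N8, while N8 bears a hydroxyl group. On the right, C7 holds its methyl group and hydrogen, and it now holds O4 and N8 as well. N8 keeps its hydroxyl group and has gained C2, and O4 has kept its amino group. Reading across, N8-C2 forms, C7-O4 forms, C2-O4 breaks and C7-N8 drops to a single bond. The reacting atoms N8, C2, O4 and C7 make up a ring of four atoms at the transition state.

What could be said from this alone? The forecaster reasoned that a four-centre transfer would be costly because the orbitals could not all overlap well at once. It reasoned, mistakenly, that C2 would be a good electrophile because it bears an amino group and an oxygen leaving group; in fact the amino group donates its lone pair and makes C2 less electrophilic. It argued that the hydroxyl group next to N8 would give that nitrogen some extra nucleophilicity. Addition of N8 should build tetrahedral character at C2 and positive character on N8, which should in turn make C7 electrophilic. The forecaster concluded that N8-C2 would change before C2-O4. It reasoned that the addition would have to come a long way before the oxygen could migrate, so the transition state should be late. It pictured the oxygen transfer completing in a distinct second phase after the saddle, so the path would run in two stages through one transition state.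

All of that still needs testing, and two conventions have to be fixed before any number can mean anything. Barriers are counted from the complex of the two partners; unless something else is named they are given in electronic energy, in the gas phase, at B3LYP-D3(BJ)/def2-SVP. Also, by bond order is meant the Wiberg bond order in the IAO basis, by charge the IAO charge.

What has to be looked at on the climb? The distances that matter are N8-C2, C2-O4 and C7-O4, each with its bond order. 24% into the stretch of the path in which the bonds change, the electronic energy at B3LYP-D3(BJ)/def2-SVP in the gas phase stands at 39.3 kcal/mol above the complex of the two partners; N8-C2 is 1.85 Å long (bond order 0.37), C7-O4 is 2.50 Å long (0.02), C2-O4 is 1.47 Å long (0.86).

How high is the summit of this path? The calculation arrives at a barrier in electronic energy above the complex of the two partners at B3LYP-D3(BJ)/def2-SVP in the gas phase that comes to 54.3 kcal/mol. Right beside it stands a barrier in electronic energy above the complex of the two partners at ωB97M-V/def2-TZVP//B3LYP-D3(BJ)/def2-SVP in the gas phase that comes to 57.9 kcal/mol. On the height, the blind forecast of 38.0 kcal/mol for the barrier in electronic energy above the complex of the two partners at B3LYP-D3(BJ)/def2-SVP in the gas phase lies 16.3 kcal/mol under the calculated value.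

A height says nothing about place, so where on the path does that summit stand? The transition state lies at 55% of the stretch of the path in which the bonds change. The blind forecast that the transition state would be late does not hold: judged by how far the bond changes have come, the transition state is central.

The next thing a sceptic has to ask about is the bonds themselves. Do they change together, or one after the other? Along the path C2-O4 changes before C7-O4. Likewise, along the path C7-O4 lags behind N8-C2. As to the sequence of the remaining pair, the blind forecast that N8-C2 would change before C2-O4 along the path has the numbers leaning in its favour: they put N8-C2 ahead, though not by enough on every measure for a firm call. The forecast that the path would run in two stages does not hold: along the path the bonds change in one stage.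

One question is left: how far has O4 travelled beyond the summit, between C2 and C7, and how much energy still stands above the far end? The two distances around O4 are the ones to read here, next to the bond orders. 74% into the stretch of the path in which the bonds change, the electronic energy at B3LYP-D3(BJ)/def2-SVP in the gas phase stands at 48.7 kcal/mol above the complex of the two partners; N8-C2 is 1.49 Å long (bond order 0.89), C7-O4 is 1.98 Å long (0.50), C2-O4 is 2.05 Å long (0.22). At 74% of that stretch the path is not yet at its end: the energy there lies 44.4 kcal/mol above the minimum at the product end of the path. The step as a whole carries a reaction energy of 4.3 kcal/mol in electronic energy between the minima at the two ends of the path at B3LYP-D3(BJ)/def2-SVP in the gas phase.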